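`CS[CH:8]=[C:1]=O.C[C:2]1=[CH:9]C1`

Which bonds have to be made and which have to be reduced among C8, C1, C9 and C2 in `CS[CH:8]=[C:1]=O.C[C:2]1=[CH:9]C1>>CS[C@@H:8]1[C:1](=O)[C@H:9]2C[C@@:2]12C`, and what barrier does the step carry? As drawn, from left to right, this step is a [2+2] cycloaddition of a ketene with an alkene to a cyclobutanone. Two bonds have to be made: C8-C2 forms and C1-C9 forms. Nothing breaks outright as drawn, and no atom leaves either molecule. C8-C1 drops to a single bond, and C9-C2 drops to a single bond.

The ketene is `CS[CH:8]=[C:1]=O`. It is a chain of cumulated double bonds running from C8 through C1 to the oxygen atom. C1 carries the oxygen atom and C8, and it has no hydrogen. C8 carries one hydrogen and a sulfur atom, and that sulfur atom bears a methyl group.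

The alkene is `C[C:2]1=[CH:9]C1`, a cyclopropene. Its three-membered ring consists of C2, C9 and one methylene carbon, and the double bond of the molecule lies between C2 and C9 inside that ring. C2 carries a methyl group and the ring methylene, and it has no hydrogen. C9 carries one hydrogen and the ring methylene. The two ends of the alkene therefore differ as drawn, and so do the two carbons of the ketene. The pairing in the drawn product joins the sulfur-bearing C8 to the methyl-bearing C2, and the carbonyl carbon C1 to the hydrogen-bearing C9.

What is new in the product is a four-membered ring of C8, C1, C9 and C2, which shares the C2 and C9 edge with the three-membered ring. C1 is now a ring ketone carbon between C8 and C9, and C8, C9 and C2 are each drawn as stereocentres, with four single bonds apiece.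

In this class two molecules meet at the saddle point; level, geometries and harmonic frequencies: B3LYP-D3(BJ)/def2-SVP; ideal gases, 298.15 K, 1 atm each; barriers count from the separated molecules. A Gibbs free energy of activation adds to the electronic barrier the changes in zero-point energy, thermal enthalpy and, times minus the temperature, entropy. 9.4 kcal/mol in electronic energy, 23.0 kcal/mol in free energy: a correction of +13.6 kcal/mol. Two molecules become one unit at the saddle point, so free motion turns into vibration: the entropy term alone comes to +13.0 kcal/mol. Four in five of 86 counted reactions of the class show a correction from +12.9 kcal/mol to +14.9 kcal/mol, median +14.1 kcal/mol; here it lies inside that range. What to try on a further reaction of the class: add 14.1 kcal/mol, allow a margin of 1.2 kcal/mol; at least four cases in five stayed inside that. For this reaction the sum is 23.5 kcal/mol, the computed barrier 23.0 kcal/mol: a gap of 0.5 kcal/mol, inside the margin.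

How often such an estimate holds was counted on some computed cases of the class; for further cases it may hold less often.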